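In `C=[C:7]([C-:5]=[NH2+:6])/[C:9](O)=C\C>>C=[C:7]=[C:5](/[C:9](O)=C\C)[NH2:6]`, the bond C9-C5 has to be made and the bond C9-C7 has to be broken. This step is classed by the bonds that change in it: a carbon-carbon bond forms, a carbon-carbon bond breaks, a carbon-carbon single bond becomes a double bond and a carbon-nitrogen double bond becomes a single bond; the other members are steps that start from one molecule, taken from a public data set and computed anew, that share this pattern. Of a structure only the changing bonds, and which of them have an atom in common, decide on membership; 9 non-hydrogen atoms is the largest member's size. The reactant is an open-chain, overall neutral molecule with two formal charges of opposite sign: C5 carries the negative one and N6, which bears two hydrogens, the positive one. C5 has two neighbours, C7 and N6, and is joined to N6 by a double bond. C7 is the branching carbon: it holds C5 and C9 through single bonds and a terminal methylene group through a double bond. C9 is an enol carbon, bearing a hydroxyl group and a double bond to a carbon that carries a methyl group. C9 changes its partner from C7 to C5, two atoms that are already bonded to each other; at the saddle point C5, C7 and C9 form a three-membered ring, and N6 lies outside it. C5-N6 drops to a single bond and C5-C7 rises to a double bond. The product is an allene without formal charges: C5 now bears C9 and an amino group, and C7 has a double bond on each side, to C5 and to the methylene carbon. The two barriers told here count from the minimum at the reactant end of the path; in this class one molecule passes through the saddle point; all at B3LYP-D3(BJ)/def2-SVP in the gas phase, the geometries and harmonic frequencies too. The zero-point energy is the vibrational energy left at absolute zero; the saddle point's share less the starting point's is added to the electronic barrier. For this step the calculation gives 34.4 kcal/mol in electronic energy and 31.7 kcal/mol with zero-point energy: its correction is -2.7 kcal/mol. 114 steps counted for the class: a median correction of -1.7 kcal/mol, four in five between -2.2 kcal/mol and -1.3 kcal/mol; this step's correction lies under that range. Taking 1.7 kcal/mol off the electronic barrier of each of these steps gave the one with zero-point energy to within 0.5 kcal/mol in at least four cases in five: the margin to keep. Here: 34.4 kcal/mol less 1.7 kcal/mol leaves 32.7 kcal/mol, against 31.7 kcal/mol computed: 1.0 kcal/mol apart, outside the margin.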